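What the forecaster had before it was the pair of structures, the bond that changes, the level and the medium; what it lacked was any number from the calculation. The step as drawn is `Cc1cc(-c2ccccc2)c[n:1][c:9]1[N:7]=[N+:8]=[N-:6]>>Cc1cc(-c2ccccc2)c[n:1]2[c:9]1[n:7][n:8][n:6]2`. As drawn, from left to right, this step is an azide-tetrazole ring closure. The six-membered ring of the reactant holds N1 next to C9, and C9 carries the azide chain N7, N8, N6. A methyl group stands on the ring carbon at the other side of C9, and a phenyl group stands further around the ring. The drawn product has a five-membered ring fused to the six-membered one. The one bond drawn as new is N1-N6, which closes that ring, and no bond is drawn as breaking.

The forecaster reasoned that N1 would attack N6 with its in-plane lone pair. It expected the azide chain to bend on the way. The forecaster argued that the barrier should reflect the cost of that bending and of bringing two nitrogens with lone pairs together. It thought the methyl and phenyl groups would act from a distance, as weak donors that should help N1 reach toward N6. From these costs the forecaster guessed a definite figure for the barrier. The forecaster reasoned that N1-N6 at the transition state should lie between its product distance and its separation in the reactant. It expected the azide to be noticeably bent by that point. The forecaster concluded that the transition state would be central.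

The calculation now takes over. Unless something else is named, an energy here is an electronic energy at ωB97M-V/def2-TZVP on geometries from B3LYP-D3(BJ)/def2-SVP in the gas phase and a barrier is counted from the reactant at its lowest located minimum. The path has a single stage, and its saddle point has a single imaginary frequency of 259i cm-1. For the climb to that point, the calculation gives a barrier that comes to 19.5 kcal/mol in electronic energy above the reactant at its lowest located minimum at ωB97M-V/def2-TZVP//B3LYP-D3(BJ)/def2-SVP in the gas phase. The blind forecast of 22.0 kcal/mol for the barrier in electronic energy above the reactant at its lowest located minimum at ωB97M-V/def2-TZVP//B3LYP-D3(BJ)/def2-SVP in the gas phase proved 2.5 kcal/mol too high. The far end of the path carries a reaction energy of -5.8 kcal/mol in electronic energy between the reactant and the product, each at its lowest located minimum at ωB97M-V/def2-TZVP//B3LYP-D3(BJ)/def2-SVP in the gas phase.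

How long is the new bond along the path? The path ends with an N1-N6 distance of 1.35 Å at the product end of the path, and its saddle point has an N1-N6 distance of 1.99 Å at the transition state. The forecast of 2.05 Å for N1-N6 proved 0.06 Å too long, which counts as a hit.

The electronic changes can be followed as well. Charges are IAO charges and bond orders are Wiberg bond orders in the IAO basis, at B3LYP-D3(BJ)/def2-SVP. The atoms of the new bond start from N1 with a charge of -0.31 e at the reactant end of the path and N6 with a charge of -0.13 e. They then reach N1 with a charge of -0.18 e at the transition state and N6 with a charge of -0.07 e. The saddle point has a bond order of 0.44 for N1-N6, a bond order of 1.17 for C9-N7 and a bond order of 2.09 for N8-N6. N1-N6 has covered 36% of the way to its product bond order. As for where the saddle point lies on the path, the blind forecast that the transition state would be central does not hold: the saddle point is early.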